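Look at the drawing first: `CC(Cl)=[C:5]=[O:8].C[C:1](F)=[C:3]=O>>C/C(Cl)=[C:5]1\[O:8][C:3](=O)[C@:1]1(C)F`. In one ketene, C1 carries a methyl group and a fluorine atom and is double-bonded to C3, and C3 holds its own oxygen. In the other ketene, O8 sits on C5, and the carbon next to C5 carries a methyl group and a chlorine atom. In the product that carbon stands outside the new ring, double-bonded to C5, with both of its groups still on it. As drawn, from left to right, this step is a [2+2] cycloaddition of two ketenes to a 4-alkylidene beta-lactone (the diketene type).

Now read the bonds off the two sides. C1-C5 is a new bond, and C3-O8 is a new bond. C1-C3 drops to a single bond. C5-O8 drops to a single bond. C3 keeps its oxygen as a carbonyl group, and C1 ends up as a ring carbon with the methyl group and the fluorine atom on it. The ring in the product has four members.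

Two questions come out of that drawing. How high is the saddle point on the way to this ring? And high above what, given that two molecules have to find each other?

What follows is electronic energy at ωB97M-V/def2-TZVP on geometries from B3LYP-D3(BJ)/def2-SVP in the gas phase wherever nothing else is named, with each barrier counted from the separated molecules. For the step as drawn, the calculation gives a barrier in electronic energy above the separated molecules at ωB97M-V/def2-TZVP//B3LYP-D3(BJ)/def2-SVP in the gas phase that comes to 12.5 kcal/mol.

That number has a starting point built into it, and two partners offer two places to start the count. The same saddle point also carries a barrier in electronic energy above the complex of the two partners at ωB97M-V/def2-TZVP//B3LYP-D3(BJ)/def2-SVP in the gas phase that comes to 16.7 kcal/mol.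

How far apart do the two starting points lie on the method that produced the geometries? Counted from the complex of the two partners the barrier in electronic energy at B3LYP-D3(BJ)/def2-SVP in the gas phase is 6.3 kcal/mol higher than counted from the separated molecules. One caution: in a basis of this size each partner borrows the other's basis functions once the two are close, which lowers the complex and the transition state by a few kcal/mol against the separated molecules (basis-set superposition).

Now leave the geometries alone and change only the method. What does the same saddle point give then? With the saddle point and the minima on both sides kept as optimised at B3LYP-D3(BJ)/def2-SVP, the barrier in electronic energy above the separated molecules in the gas phase comes to 10.0 kcal/mol at B3LYP-D3(BJ)/def2-SVP, 8.5 kcal/mol at B3LYP-D3(BJ)/6-31G(d), 9.9 kcal/mol at M06-2X/6-31G(d), 12.8 kcal/mol at ωB97X-D/def2-SVP and 12.5 kcal/mol at ωB97M-V/def2-TZVP.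

Each of these can be read against the method that produced the geometries. Taking them one at a time, in electronic energy in the gas phase, the change from B3LYP-D3(BJ)/def2-SVP to B3LYP-D3(BJ)/6-31G(d)//B3LYP-D3(BJ)/def2-SVP lowers the barrier, counted from the separated molecules, by 1.5 kcal/mol. Next, in electronic energy in the gas phase, the change from B3LYP-D3(BJ)/def2-SVP to M06-2X/6-31G(d)//B3LYP-D3(BJ)/def2-SVP moves the barrier, counted from the separated molecules, by 0.2 kcal/mol, which counts as about the same. Last of the three, in electronic energy in the gas phase, the change from B3LYP-D3(BJ)/def2-SVP to ωB97X-D/def2-SVP//B3LYP-D3(BJ)/def2-SVP raises the barrier, counted from the separated molecules, by 2.8 kcal/mol.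

What does a surrounding solvent do to the climb? Two solvents were tried, each in two continuum models. In one case, going from the gas phase to a conductor-like polarizable continuum model of toluene at B3LYP-D3(BJ)/def2-SVP, in electronic energy, moves the barrier, counted from the separated molecules, by 0.5 kcal/mol, which counts as about the same. With the other model of the same solvent, going from the gas phase to the SMD (solvation model based on density) continuum model of toluene at B3LYP-D3(BJ)/def2-SVP, in electronic energy, moves the barrier, counted from the separated molecules, by 0.2 kcal/mol, which counts as about the same. Turning to the second solvent, going from the gas phase to a conductor-like polarizable continuum model of acetonitrile at B3LYP-D3(BJ)/def2-SVP, in electronic energy, moves the barrier, counted from the separated molecules, by 0.9 kcal/mol, which counts as about the same. With its other model, going from the gas phase to the SMD (solvation model based on density) continuum model of acetonitrile at B3LYP-D3(BJ)/def2-SVP, in electronic energy, lowers the barrier, counted from the separated molecules, by 1.2 kcal/mol.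

That leaves the far end of the path, the product with its four-membered ring. The path ends there with a -41.5 kcal/mol reaction energy in electronic energy between the minima at the two ends of the path at B3LYP-D3(BJ)/def2-SVP in the gas phase, and beside it stands a -44.9 kcal/mol reaction energy in electronic energy between the minima at the two ends of the path at ωB97M-V/def2-TZVP//B3LYP-D3(BJ)/def2-SVP in the gas phase.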